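How high is the barrier of this step, and what can I carry over to a further step of its kind?

Read the groups at the reacting atoms off the drawing: in `C[C:2]#[N+:7][CH2-:3].COC[C:4]#[N:5]>>COC[C:4]1=[N:5][CH2:3][N:7]=[C:2]1C`, a methyl group sits on C2, a methoxymethyl group sits on C4, and C3 carries two hydrogens. The step drawn here, read from left to right, is a 1,3-dipolar cycloaddition of a nitrile ylide to a cyano group. In the ylide, N7 stands at the centre with a formal positive charge, triply bonded to C2 and singly bonded to C3, and C3 bears the formal negative charge. In the partner, C4 is the cyano carbon and N5 the cyano nitrogen. Two bonds form: C2-C4 joins the methyl-bearing carbon to the cyano carbon, and C3-N5 joins the methylene end to the cyano nitrogen. The product has a new five-membered ring. In it, C4-N5, triple as drawn in the partner, is a double bond, N7 is doubly bonded to C2, and the formal charges are gone.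

One level throughout, B3LYP-D3(BJ)/def2-SVP, geometries and harmonic frequencies included; 298.15 K, ideal gases at 1 atm each; in this class two molecules meet at the saddle point; each barrier is taken from the separated molecules. To the electronic barrier are added the changes in zero-point energy and thermal enthalpy and the entropy term, which is minus the temperature times the change in entropy. The correction of +13.2 kcal/mol carries this step's electronic barrier, 2.2 kcal/mol, to the barrier in free energy, 15.4 kcal/mol. The entropy term alone comes to +12.4 kcal/mol: at the saddle point two molecules move as one unit, and free motion has turned into vibration. The class is counted over 34 steps: their median correction is +13.3 kcal/mol, and four in five of them fall between +12.7 kcal/mol and +14.2 kcal/mol; the step told here lies inside that range. For a further step of the class: its electronic barrier plus 13.3 kcal/mol, margin 0.9 kcal/mol: enough in at least four of five counted steps. The rule's answer for this step is 15.5 kcal/mol, the calculated barrier 15.4 kcal/mol; they part by 0.1 kcal/mol: inside the margin.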